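`CC[C:2](C)=[C:5]=O.O=[C:4]=[CH:8]Br>>CC[C@:2]1(C)[C:5](=O)[C@@H:8](Br)[C:4]1=O`

`C[C:2](Cl)=[C:5]=O.O=[C:4]=[CH:8]Br>>C[C@:2]1(Cl)[C:5](=O)[C@H:8](Br)[C:4]1=O`

The two reactions shown share their class: either one, taken from left to right as drawn, is a [2+2] cycloaddition of two ketenes to a cyclobutane-1,3-dione.

One group separates the two reactions: the ethyl group on C2 in the ethyl member is a chlorine atom on C2 in the chloro member. The left-hand side of each reaction holds two separate ketenes. In the ethyl member, one ketene carries an ethyl group and a methyl group on C2; in the chloro member, the same ketene position carries a chlorine atom and a methyl group. In both members, C2 is doubly bonded to C5, and C5 is doubly bonded to oxygen. The other ketene is the same in both members: C8 bears bromine and one hydrogen and is doubly bonded to C4, and C4 is doubly bonded to oxygen. The right-hand side of each reaction holds one molecule with a four-membered ring. That ring runs through C2, C5, C8 and C4. C2-C4 and C5-C8 are the new bonds, each joining carbons of the two ketenes. C2-C5 drops to a single bond, and C8-C4 drops to a single bond. The changed group stands directly on C2 on both sides: on the left at the ketene end, on the right at a ring carbon bonded to C5 and C4.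

The reaction energies compared come from the single level B3LYP-D3(BJ)/def2-SVP, for the gas phase; which member has the lower, that is the more negative, reaction energy is said only for differences above 1.0 kcal/mol; a reaction energy is, for both members, the difference between the separate, relaxed molecules of the two sides, left-hand side subtracted from right-hand side; the same structures, optimised at B3LYP-D3(BJ)/def2-SVP, are used for both kinds of energy, and the harmonic frequencies come from that level; the conditions behind a free energy are an ideal gas at 1 atm for each molecule, and 298.15 K; two molecules end as one in both reactions: translation and rotation are given up for vibration, a loss of entropy that the free energy counts and the electronic energy does not.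

The reaction energies in electronic energy are -34.3 kcal/mol (the ethyl member) and -35.5 kcal/mol (the chloro member); the two differ by 1.2 kcal/mol, with the chloro member the lower.

In free energy the reaction energy of the ethyl member is -18.0 kcal/mol and that of the chloro member -19.6 kcal/mol: a difference of 1.6 kcal/mol, and the chloro member lies lower.

The difference, the chloro member's reaction energy less the ethyl member's, is what a formal exchange would cost or give: the chloro member's reaction forwards together with the ethyl member's backwards.

Between electronic energy and free energy the shifts in reaction energy are +16.3 kcal/mol for the ethyl member, +15.9 kcal/mol for the chloro member; that takes the difference from -1.2 kcal/mol to -1.6 kcal/mol: a change of 0.4 kcal/mol.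

Within the class (31 counted pairs from 32 reactions), a pair's difference changes by a median of 0.5 kcal/mol, against 16.9 kcal/mol for a reaction energy alone, both as sizes; in eight pairs out of ten the change is 0.8 kcal/mol or less; for the 25 pairs that can be ranked in electronic energy, the ranking in free energy is the same in 24, reversed in none and too close to call in 1; this pair is part of that count.

Looking ahead to the next pair of this class, take the difference in free energy to be its value in electronic energy: within 0.8 kcal/mol of that value eight times out of ten; the ranking is kept in 24 of 25 ranked pairs; for a single reaction energy the median shift is 16.9 kcal/mol, two times the difference's 0.5 kcal/mol or more; agreement between the two settings is counted; the accuracy of the harmonic treatment is a separate matter.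

In this pair the difference changes by 0.4 kcal/mol, within the rule's 0.8 kcal/mol; the chloro member stays the lower member, in electronic energy and in free energy.

How often such an estimate holds was counted on some computed cases of the class; for further cases it may hold less often.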